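Notes for later, bonds before anything else. `[H]/N=C(C=C)\[NH+:3]=[C-:2]/[CH3:4]>>[H]/N=C(/C=C)[NH:3][CH:2]=[CH2:4]` is the first reaction. In it C2-H4 forms and C4-H4 breaks: one hydrogen leaves the methyl carbon C4 and lands on its neighbour C2. One bond forms and one breaks, and both end at H4. Alongside, N3-C2 drops to a single bond and C2-C4 rises to a double bond. `N=[C:7]=[C:1](N)/[CH:8]=[CH:11]/N>>[H]/N=[C:7]1\[C:1](N)=[CH:8][CH:11]1N` is the second reaction. Here C11-C7 forms, and the drawing has no bond that breaks. The other changes run along the carbon chain: C1-C7 drops to a single bond, C1-C8 rises to a double bond, C8-C11 drops to a single bond.

Now the molecules, the first reaction's to begin with. The reactant `[H]/N=C(C=C)\[NH+:3]=[C-:2]/[CH3:4]` is an open chain of carbon and nitrogen. At one end sits an imine nitrogen with one hydrogen, double-bonded to a carbon that also bears a vinyl group. The same carbon is bonded to N3, which carries a hydrogen and a formal positive charge. N3 is drawn double-bonded to C2, and C2 carries a formal negative charge, has two neighbours and bears no hydrogen. C4 is the methyl carbon on C2, and H4 is one of its three hydrogens. Bonds to hydrogen, counted off the drawing: one on the imine nitrogen, three on the vinyl group, one on N3, three on C4, eight altogether. The product `[H]/N=C(/C=C)[NH:3][CH:2]=[CH2:4]` keeps the imine and its vinyl group untouched. The formal charges are gone, N3 is an amine nitrogen with single bonds to both carbon neighbours, C2 now has a hydrogen, and C4 is a methylene end. A second vinyl group is there at the end, attached to N3, where the start had a methyl group on a charged carbon. At the transition state three of the four named atoms form a ring, and a bond that changes lies outside it.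

The second reaction's reactant `N=[C:7]=[C:1](N)/[CH:8]=[CH:11]/N` is an open chain too. An imine nitrogen with one hydrogen is double-bonded to C7, and C7 is double-bonded in turn to C1: two double bonds back to back on C7. C1 bears an amino group and is single-bonded to C8. C8 and C11 each have one hydrogen and share a double bond, and C11 bears the other amino group. Bonds to hydrogen: one on the imine nitrogen, two on each amino group, one on C8, one on C11, seven altogether. All seven are still there, on the same atoms, in the product `[H]/N=[C:7]1\[C:1](N)=[CH:8][CH:11]1N`. What is new is a four-membered carbon ring. C7, C1, C8 and C11 are its members, the imine nitrogen stays outside it on C7, the one double bond of the ring lies between C1 and C8, and C11 has become a saturated carbon with its amino group and its hydrogen. At the transition state the reacting atoms form a ring of four atoms.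

Alike, off the drawings: both reactants are open chains of carbon, nitrogen and hydrogen, and both have an imine nitrogen with one hydrogen and a carbon-carbon double bond. Unlike: the first reaction starts from a structure with formal charges and ends open-chain, the second starts from a structure drawn free of formal charges and ends cyclic. The first moves an atom from one carbon to the next; the second joins the two ends of a four-carbon stretch and leaves every atom at its place in the chain. The ring at the transition state differs in size, and the substituents differ too, vinyl groups in the one and amino groups in the other.

Read off the two drawings, one or more of the bonds that form or break in the first reaction end at a hydrogen atom, in the second reaction none does; both start from one molecule and end as one. All barriers here stand at ωB97M-V/def2-TZVP on geometries from B3LYP-D3(BJ)/def2-SVP in the gas phase; each barrier is counted from the minimum at the reactant end of the path. Zero-point and thermal terms come from a frequency calculation at B3LYP-D3(BJ)/def2-SVP, at 298.15 K. From electronic energy to free energy, the first reaction's barrier in kcal/mol reads 26.9 (electronic energy), 24.8 (zero-point energy added), 24.5 (enthalpy), 25.2 (free energy, harmonic, 1 atm), 25.1 (free energy, low modes after Grimme, 1 M). From electronic energy to free energy, the second reaction's barrier in kcal/mol reads 23.4 (electronic energy), 22.9 (zero-point energy added), 22.3 (enthalpy), 24.0 (free energy, harmonic, 1 atm), 23.8 (free energy, low modes after Grimme, 1 M). Moving the standard state from 1 atm to 1 M leaves both free-energy barriers as they are: in each reaction one species goes in and one saddle point comes out. What is left of the last step once the standard state is set aside, -0.1 in the first reaction and -0.2 kcal/mol in the second, is the low modes' treatment after Grimme.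

Hydrogen shift and ring closure in turn: adding zero-point energy moves the first reaction's barrier by -2.1 and the second reaction's by -0.5 kcal/mol: the first reaction's step is the lower by 1.6 kcal/mol. Next to the count of bonds to hydrogen made above, above 2,500 cm-1 the first reaction has eight modes in the reactant and seven at the saddle point, the second seven and seven; in both the first count equals the number of bonds to hydrogen atoms. Sorted into the bonds to hydrogen and the remainder, the modes above 2,500 cm-1 move the first reaction's barrier by -4.1 and the second's by +0.2 kcal/mol: the first reaction's part is the lower by 4.3 kcal/mol; all other modes together move the first's by +2.0 and the second's by -0.7 kcal/mol. As in 79 of 100 pairs of this kind, the reaction with a hydrogen among the atoms whose bonds form or break has the lower zero-point step. The modes above 2,500 cm-1 are the stretches of the bonds to hydrogen; in the first reaction the hydrogen whose bond breaks has no such stretch at the saddle point, and that stretch's zero-point energy comes off the barrier. Placed beside its own family, -2.1 kcal/mol is the first reaction's zero-point step; the 830 reactions from one molecule, where a hydrogen goes from carbon to carbon, have a median of -3.7, with the first tenth at -5.2 and the last at -2.7 kcal/mol: it lies above the last. For the ring closure, among the 2,894 reactions from one molecule with no hydrogen among the atoms whose bonds form or break, whose changing bonds close a ring of four, the zero-point step has a median of -1.9 and its first and last tenth at -3.3 and -0.8 kcal/mol: the second reaction's, -0.5 kcal/mol, lies above the last. Back to the two side by side: in electronic energy the first reaction's barrier is the higher by 3.5 kcal/mol, in free energy (low modes after Grimme, 1 M) by 1.3 kcal/mol: the gap has shrunk by 2.2 kcal/mol.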